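Start from the drawings. The dimethylamino member is `CN(C)[C:2]12O[N:4]1[CH:8]=[CH:3]2` and the methylamino member is `CN[C:2]12O[N:4]1[CH:8]=[CH:3]2`. In both, C2 is a bridgehead shared by a three-membered ring with the oxygen and N4 and a four-membered ring with C3, C8 and N4. The one bond that breaks is C2-N4, and what is left is the five-membered ring of `CN(C)[c:2]1[cH:3][cH:8][n:4]o1` or `CN[c:2]1[cH:3][cH:8][n:4]o1`. The group that varies sits directly on C2, an atom that loses a bond. One member has two methyl groups on the amino nitrogen, the other has one methyl group and one hydrogen.

What would one guess from that alone? The forecaster reasoned that C2 would take on positive character as the bond to N4 stretches, and that the amino lone pair would take up some of it. It reasoned that two methyl groups should make the nitrogen the better donor. The forecaster also thought that the group with two methyls would raise the energy of the reactant at the bridgehead, and that this would be relieved on opening. The forecaster expected both effects to be small and to point the same way, toward a lower barrier for the dimethylamino member.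

Convention for these notes: the level is ωB97M-V/def2-TZVP//B3LYP-D3(BJ)/def2-SVP in the gas phase and the energies are given in electronic energy, unless something else is named; a barrier is counted from the minimum at the reactant end of the path. On which member: the blind forecast that the dimethylamino member would have the lower barrier holds: the barrier in electronic energy above the minimum at the reactant end of the path at ωB97M-V/def2-TZVP//B3LYP-D3(BJ)/def2-SVP in the gas phase for the methylamino member, 8.6 kcal/mol, is higher than that for the dimethylamino member, 7.3 kcal/mol. From one member to the other, the barrier in electronic energy above the minimum at the reactant end of the path at ωB97M-V/def2-TZVP//B3LYP-D3(BJ)/def2-SVP in the gas phase of the methylamino member lies 1.3 kcal/mol above that of the dimethylamino member. The blind forecast of 1.5 kcal/mol for the gap by which the dimethylamino member would lie below the other, both barriers taken in electronic energy above the minimum at the reactant end of the path at ωB97M-V/def2-TZVP//B3LYP-D3(BJ)/def2-SVP in the gas phase, came out 0.2 kcal/mol too large, which counts as a hit.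

Now the transition states, where the reacting atoms C2 and N4 form a ring of three atoms with the bridging oxygen. Note that bond orders are Wiberg bond orders in the IAO basis, at B3LYP-D3(BJ)/def2-SVP. The bond to ask about is C2-N4, the one attached to the substituted carbon: the share of its change in bond order that C2-N4 has made at the transition state of the dimethylamino member, 51%, and that at the transition state of the methylamino member, 52%, are about the same. As for the position along the path, the transition state is central in both members. For where the step ends, the reaction energy in electronic energy between the minima at the two ends of the path at ωB97M-V/def2-TZVP//B3LYP-D3(BJ)/def2-SVP in the gas phase for the dimethylamino member, -69.8 kcal/mol, and that for the methylamino member, -70.2 kcal/mol, are about the same.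

One more check for later, on the geometry's own level. There the calculation has a barrier for the dimethylamino member of 5.8 kcal/mol in electronic energy above the minimum at the reactant end of the path at B3LYP-D3(BJ)/def2-SVP in the gas phase. Beside it stands a barrier for the methylamino member of 6.9 kcal/mol in electronic energy above the minimum at the reactant end of the path at B3LYP-D3(BJ)/def2-SVP in the gas phase.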